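Read the groups at the reacting atoms straight off the drawing: `c1ccc(Oc2ccc[c:2]([N+:7]#[C-:6])c2)cc1>>c1ccc(Oc2ccc[c:2]([C:6]#[N:7])c2)cc1`. The step drawn here, read from left to right, is a rearrangement of an isocyanide to a nitrile.

What sits at the reacting atoms on the left? C2 is a carbon of a benzene ring, and it carries the isocyano group through N7. N7 is bonded to C2 and, by a triple bond, to C6. C6 is the end of the group and bears no further atom. The drawing puts a formal positive charge on N7 and a formal negative charge on C6.

And what stands next to C2? Two ring carbons, each bearing a hydrogen atom, with no substituent on either. Walk round the ring past one of them and you reach the carbon that bears the ether oxygen, which places the oxygen meta to the isocyano group. That oxygen links the ring to a second benzene ring, an unsubstituted phenyl group. You therefore count two six-membered rings in the molecule, joined through one oxygen atom.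

Which bonds change? Two of them, and both involve C2. C2-N7 breaks. C2-C6 forms. Does any atom enter or leave? No: one molecule stands on the left, one on the right, and the two are isomers built from the same atoms. The triple bond between C6 and N7 is drawn on both sides, and both rings and the ether link are drawn the same on both sides.

What is new on the right? C2 now bears a cyano group through its carbon: C6 is bonded to C2 and N7, N7 has become the end of the group, and neither atom carries a formal charge.

Both barriers count from the reactant at its lowest located minimum, at B3LYP-D3(BJ)/def2-SVP, with geometries and harmonic frequencies of that level, as an ideal gas at 298.15 K and 1 atm; in this class one molecule passes through the saddle point. From electronic to Gibbs free energy a barrier adds three changes: zero-point energy, thermal enthalpy, and entropy times minus the temperature. This reaction's barrier: 42.2 kcal/mol in electronic energy, 40.5 kcal/mol in free energy; the correction is -1.7 kcal/mol. Over 192 counted reactions of the class: a median of -1.5 kcal/mol, -1.9 kcal/mol to -1.3 kcal/mol for four in five; here it lies inside that range. What to try on a further reaction of the class: take off 1.5 kcal/mol, allow a margin of 0.4 kcal/mol; at least four cases in five stayed inside that. For this reaction the median correction gives 40.7 kcal/mol, the computed barrier 40.5 kcal/mol: a gap of 0.2 kcal/mol, inside the margin.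

How often such an estimate holds was counted on some computed cases of the class; for further cases it may hold less often.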